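Notes to self on one swap in a ring-forming step. The propyl member as drawn: `CC(=O)/[CH:8]=[CH:6]/[CH:5]=[CH2:2].CCC[CH:9]=[O:1]>>CCC[C@@H:9]1[CH2:2][CH:5]=[CH:6][C@@H:8](C(C)=O)[O:1]1`. The diene `CC(=O)/[CH:8]=[CH:6]/[CH:5]=[CH2:2]` has an acetyl group on C8, and its other end, C2, is a plain methylene end. The aldehyde partner `CCC[CH:9]=[O:1]` has its propyl group on C9. The other member keeps the same diene and uses `Clc1ccccc1[CH:9]=[O:1]`, with 2-chlorophenyl on C9. The swapped group therefore sits directly on an atom that gains a bond. Two bonds form, C2-C9 and C8-O1. As drawn, C5-C6 rises to a double bond, while C2-C5, C6-C8 and C9-O1 each drop to a single bond. The new ring has six atoms, and the acetyl group stays on C8.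

The forecaster saw only the structures. It reasoned that the aldehyde group would matter mainly through how electrophilic it left C9. It thought that propyl would be a weak donor and would make C9 a poorer electrophile. The forecaster reasoned that the aryl ring would conjugate with the carbonyl and that the chlorine would withdraw further. The forecaster expected a better electrophile at C9 from both effects, probably mistakenly in the case of aryl conjugation, which usually makes a carbonyl carbon less electrophilic. On the forecaster's reasoning, the ortho chlorine should take back part of that electronic gain without reversing it. The forecaster expected the 2-chlorophenyl aldehyde to have the lower barrier and guessed a size for the gap.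

What follows is electronic energy at ωB97M-V/def2-TZVP on geometries from B3LYP-D3(BJ)/def2-SVP in the gas phase, with each barrier counted from the separated molecules, wherever nothing else is named. The blind forecast that the 2-chlorophenyl member would have the lower barrier holds: the barrier in electronic energy above the separated molecules at ωB97M-V/def2-TZVP//B3LYP-D3(BJ)/def2-SVP in the gas phase for the 2-chlorophenyl member, 25.5 kcal/mol, is lower than that for the propyl member, 28.1 kcal/mol. The blind forecast of 2.0 kcal/mol for the gap by which the 2-chlorophenyl member would lie below the other, both barriers taken in electronic energy above the separated molecules at ωB97M-V/def2-TZVP//B3LYP-D3(BJ)/def2-SVP in the gas phase, came out 0.6 kcal/mol too small, which counts as a hit. Put as one difference between the members, the barrier in electronic energy above the separated molecules at ωB97M-V/def2-TZVP//B3LYP-D3(BJ)/def2-SVP in the gas phase of the propyl member lies 2.6 kcal/mol above that of the 2-chlorophenyl member.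

Now the two saddle points. The propyl one is exo, and the 2-chlorophenyl one is exo; in each, the acetyl carbonyl is s-cis to the reacting double bond beside it. Before reading any bond, a definition for later me: by bond order is meant the Wiberg bond order in the IAO basis, at B3LYP-D3(BJ)/def2-SVP.

Start at the swapped atom, with its new bond C2-C9, and then take the pair of forming bonds as a whole: the two members are about the same in the mean share of their change in bond order that the two forming bonds have made and the share of its change in bond order that C2-C9 has made, all at the transition state. Next comes the other end of the aldehyde, O1, and its bond to C8: the share of its change in bond order that C8-O1 has made at the transition state of the 2-chlorophenyl member, 40%, is larger than that at the transition state of the propyl member, 33%. Within the propyl member, at the transition state of the propyl member, C8-O1 is less advanced than C2-C9. On how evenly the forming bonds change, the synchronicity at the transition state of the propyl member, 0.79, is smaller than that at the transition state of the 2-chlorophenyl member, 0.88. As for the position along the path, the transition state is central in both members.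

Then the end of the step, the closed ring: the reaction energy in electronic energy between the separate, relaxed molecules of the two sides at ωB97M-V/def2-TZVP//B3LYP-D3(BJ)/def2-SVP in the gas phase for the 2-chlorophenyl member, -24.6 kcal/mol, and that for the propyl member, -24.3 kcal/mol, are about the same. Last, a second pair of barriers to keep beside the first: the barrier in electronic energy above the separated molecules at B3LYP-D3(BJ)/def2-SVP in the gas phase for the propyl member, 22.9 kcal/mol, is higher than that for the 2-chlorophenyl member, 20.7 kcal/mol.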